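Let us walk through this one together, starting with what you can read straight off the drawing. The reactant is `C/[N+]([O-:10])=[CH:7]/[CH2:11][C:1](=[O:6])[CH3:4]`. At one end sits a nitrone unit: the nitrogen carries a methyl group and a formal positive charge, O10 carries the formal negative charge, and C7 is doubly bonded to that nitrogen. At the other end sits a methyl ketone, with C1 doubly bonded to O6 and bearing the methyl carbon C4. Between them lies a single methylene carbon, C11, joined to C7 on one side and to C1 on the other.

Now look at the product, `CN([OH:10])/[CH:7]=[CH:11]\[C:1]([OH:6])=[CH2:4]`. What has moved? Two hydrogens. H4 leaves the methyl carbon, so C4-H4 breaks and O10-H4 forms. H11 leaves the methylene carbon, so C11-H11 breaks and O6-H11 forms. The skeleton adjusts around them: C1-O6 drops to a single bond, the bond between the nitrogen and C7 drops to a single bond, C1-C4 rises to a double bond, and C7-C11 rises to a double bond. The reacting atoms form a ring of nine atoms at the transition state.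

That leaves you with three questions. Do the two hydrogens travel in one motion or in sequence? Where on the path does the transition state lie? And how high is it?

Two conventions, and then we set off. On the energies, what follows is electronic energy at B3LYP-D3(BJ)/def2-SVP in the gas phase wherever nothing else is named, with each barrier counted from the minimum at the reactant end of the path. On the bonds, by bond order is meant the Wiberg bond order in the IAO basis.

Start near the reactant end and keep your eye on H4, the hydrogen between C4 and O10, while checking where H11 stands: 26% into the stretch of the path in which the bonds change, the electronic energy at B3LYP-D3(BJ)/def2-SVP in the gas phase stands at 35.3 kcal/mol above the minimum at the reactant end of the path; O6-H11 is 2.12 Å long (bond order 0.01), O10-H4 is 1.36 Å long (0.30), C11-H11 is 1.11 Å long (0.89), C4-H4 is 1.43 Å long (0.54).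

What should you watch next? Turn to the other hydrogen, H11, and to its two partners C11 and O6, and check again on H4. In the calculation, 75% into that stretch the energy stands at 63.0 kcal/mol; O6-H11 is 1.37 Å long (bond order 0.36), O10-H4 is 1.03 Å long (0.67), C11-H11 is 1.36 Å long (0.47), C4-H4 is 1.82 Å long (0.14).

So what is the sequence of the two transfers? Within the pair that carries H4, along the path C4-H4 and O10-H4 change together. Within the pair that carries H11, along the path C11-H11 and O6-H11 change together. Between the two pairs, along the path C4-H4 changes before C11-H11, and along the path O10-H4 changes before O6-H11.

Is there a resting place between the two transfers? According to the computed profile, the path runs in one stage.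

Where is the top? On this path the transition state lies at 72% of the stretch of the path in which the bonds change, and judged by how far the bond changes have come, the transition state is late.

And how high is it? The path itself has a 63.4 kcal/mol barrier in electronic energy above the minimum at the reactant end of the path at B3LYP-D3(BJ)/def2-SVP in the gas phase. A single-point energy on the same geometries yields a 65.8 kcal/mol barrier in electronic energy above the minimum at the reactant end of the path at ωB97M-V/def2-TZVP//B3LYP-D3(BJ)/def2-SVP in the gas phase.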